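`[CH:6]#[N+:5][CH2-:3].CC(C)N(C)[C:2]#[N:1]`

C6-C2 and C3-N1 are the two bonds you have to make in `[CH:6]#[N+:5][CH2-:3].CC(C)N(C)[C:2]#[N:1]>>CC(C)N(C)[C:2]1=[N:1][CH2:3][N:5]=[CH:6]1`. As drawn, from left to right, this step is a 1,3-dipolar cycloaddition of a nitrile ylide to a cyano group. Is there a bond you have to break? None: two bonds form, and every atom of both molecules ends up in the product. What is the small molecule on the left? Its three heavy atoms form a chain. C6 carries one hydrogen and is triple-bonded to N5, N5 bears the formal positive charge, and C3 is a methylene end with the formal negative charge. You can see that C6 and C3 are the two ends of this chain. And the partner? C2 and N1 make up its cyano group, joined by a triple bond, and N1 is a terminal nitrogen with no other substituent. On C2 stands an amine nitrogen that carries one methyl group and one isopropyl group. What do you have once both new bonds are in place? A five-membered ring of C2, N1, C3, N5 and C6. C2-N1 is drawn as a double bond there, and a second double bond joins N5 and C6. Neither formal charge remains. C3 is a methylene between the two ring nitrogens, C6 bears its one hydrogen, and C2 bears the amine nitrogen. One level throughout, B3LYP-D3(BJ)/def2-SVP, geometries and harmonic frequencies included; 298.15 K, ideal gases at 1 atm each; in this class two molecules meet at the saddle point; each barrier is taken from the separated molecules. The Gibbs free energy of activation is the electronic barrier plus the changes in zero-point energy and thermal enthalpy, plus the entropy term, which is minus the temperature times the change in entropy. This step has an electronic barrier of 6.7 kcal/mol; in free energy it stands at 20.1 kcal/mol: a correction of +13.4 kcal/mol. Two molecules become one unit at the saddle point, so free motion turns into vibration: the entropy term alone comes to +12.5 kcal/mol. Counted over 34 of the class's steps, the correction has a median of +13.3 kcal/mol; the middle four fifths reach from +12.7 kcal/mol to +14.2 kcal/mol; the step told here lies inside that range. On a further step of the class add 13.3 kcal/mol to the electronic barrier and keep a margin of 0.9 kcal/mol: that held in at least four of five counted steps. Tried on this step: 6.7 kcal/mol and 13.3 kcal/mol add up to 20.0 kcal/mol; the calculation gives 20.1 kcal/mol: 0.1 kcal/mol off, inside the margin.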